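`O=c1o[cH:4][cH:5][c:2](C(F)(F)F)[cH:7]1.CO[C:8]#[CH:3]`

The bonds to make are C7-C3 and C4-C8, and you can read them off the drawing: `O=c1o[cH:4][cH:5][c:2](C(F)(F)F)[cH:7]1.CO[C:8]#[CH:3]>>CO[C:8]1=[CH:3][C@@H:7]2C(=O)O[C@H:4]1[CH:5]=[C:2]2C(F)(F)F`. The step drawn here, read from left to right, is a Diels-Alder reaction of a 2-pyrone with an alkyne. What do you have on the left? The molecule `O=c1cc(C(F)(F)F)cco1` is a pyrone: a six-membered ring with one ring oxygen and one carbonyl carbon, and the carbonyl oxygen stands outside the ring. Now put the labels on it, as in `O=c1o[cH:4][cH:5][c:2](C(F)(F)F)[cH:7]1`. C4 is the carbon bonded to the ring oxygen, and it carries a hydrogen. C5 carries a hydrogen as well. C2 carries the trifluoromethyl group. C7 carries a hydrogen and is bonded to the carbonyl carbon. And the partner? It is the alkyne `CO[C:8]#[CH:3]`, with two carbons in its triple bond: C8 carries the methoxy group and C3 carries a hydrogen.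

Which end of the alkyne goes to which end of the pyrone? You can see that from the labels. C3, the end with the hydrogen, is bonded to C7 in the product. C8, the end with the methoxy group, is bonded to C4. You therefore find the methoxy-bearing carbon bonded to the carbon that holds the ring oxygen.

What happens to the bonds already there? Nothing breaks outright in this step. C4-C5 drops to a single bond. C7-C2 drops to a single bond as well. C2-C5 rises to a double bond. C3-C8 goes from a triple bond to a double bond.

So what do you have on the right? The product is `CO[C:8]1=[CH:3][C@@H:7]2C(=O)O[C@H:4]1[CH:5]=[C:2]2C(F)(F)F`. C4 and C7 each keep their hydrogen, and they are now linked by three paths: through C5 and C2, through C8 and C3, and through the ring oxygen and the carbonyl carbon. The trifluoromethyl group stays on C2, which is bonded to C7. The methoxy group stays on C8, which keeps a double bond to C3.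

How far a bond has come means the share that it has made of its change in Wiberg bond order between the path's two ends; energies are electronic, at B3LYP-D3(BJ)/def2-SVP, in the gas phase, counted from the complex of the two partners. 24.8 kcal/mol is the barrier, -41.0 kcal/mol the reaction energy. The saddle point in numbers: C7-C3 2.31 Å (bond order 0.29) and C4-C8 2.21 Å (bond order 0.30). The 157 steps of its class, computed alike, have a median of 33% for how far the two forming bonds have come at the saddle point, and eight of ten lie between 31% and 35%; here it is 31% on the mean: this step lies at the lower edge of that span, within a point of its end. These steps split at their median reaction energy, -31.9 kcal/mol: the more downhill half has its saddle points at a median of 32%, the other half at 34%: in this class the bonds have come less far at the saddle points of the more downhill steps; this step is of the more downhill half. Three classes, computed alike and ordered by their median reaction energies, each with that median and, behind it, the median of how far the bonds have come at its saddle points: a 1,3-dipolar cycloaddition of a nitrile ylide to an alkyne, 69 steps: -89.7 kcal/mol, 17%; this step's class, 157 steps: -31.9 kcal/mol, 33%; a selenoxide syn elimination, 73 steps: -6.7 kcal/mol, 46%. Eight of ten or more of the steps of this step's class keep within 2 points of its median; allow for as much on a next step of the class; less far the more downhill that next step is.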